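The forecaster could see the two structures, the bonds that change, the level and the medium; it could see no number of the calculation. The reaction as drawn is `C[C:3](C)=[C:4]=O.c1csc([C:8]#[CH:6])c1>>C[C:3]1(C)[C:4](=O)[C:8](c2cccs2)=[CH:6]1`.

The step drawn here, read from left to right, is a [2+2] cycloaddition of a ketene with an alkyne to a cyclobutenone.

Partner A is `C[C:3](C)=[C:4]=O`, which bears C3 and C4, and partner B is `[CH:6]#[C:8]c1cccs1`, which bears C6 and C8.

What does the drawing show? C3 carries two methyl groups and is double-bonded to C4, and C4 carries the oxygen. C8 carries the thienyl ring, C6 carries one hydrogen, and a triple bond joins the two. Two bonds form, C3-C6 and C4-C8. In the product a double bond joins C8 and C6, and C3-C4 is a single bond.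

Which bond should run ahead? The forecaster reasoned that the central ketene carbon C4 would be the strongly electrophilic site. It expected the bond to C4 to lead and the bond to C3 to lag. It pictured the thienyl ring on C8 stabilising charge on the alkyne, with C6 waiting for C3, but was probably mistaken about the ring: bonding first at C8 would leave the positive charge on C6, where the ring cannot stabilise it by resonance. It thought the two methyl groups would leave C3 a centre that bonds late. C4-C8 should therefore be close to a stretched single bond at the saddle point, and C3-C6 should still be long.

How high should the climb be? The forecaster judged that a stiff triple bond would put the barrier above that of the alkene analogue, and it reasoned that the thienyl donation it had pictured and the two methyl groups would keep the barrier in check.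

And the look of the saddle point? One bond would be advanced and the other unmade, and the forecaster concluded from this that the transition state would be central.

Now the calculation. The finished ring has C3-C6 at 1.54 Å at the product end of the path and C4-C8 at 1.50 Å. The saddle point on the way to that ring carries a single imaginary frequency of 276i cm-1. Its optimised structure has C3-C6 at 2.72 Å at the transition state, and the forecast of 2.45 Å for C3-C6 came out 0.27 Å too short. The same structure shows C4-C8 at 1.74 Å. The forecast of 1.95 Å for C4-C8 came out 0.21 Å too long.

A measure comes next: by bond order is meant the Wiberg bond order in the IAO basis, by charge the IAO charge, at B3LYP-D3(BJ)/def2-SVP. The forming bonds show a bond order of 0.19 for C3-C6 at the transition state and a bond order of 0.54 for C4-C8. The two bonds already present in the partners show a bond order of 1.43 for C3-C4 and a bond order of 2.17 for C8-C6. C3-C6 stands at 20% of its change in bond order, and C4-C8 stands at 55% of its change in bond order. Of the stretching of the two forming bonds in the imaginary mode, C4-C8 makes up 94%. The two forming bonds have made 37% of their change in bond order on average at the transition state. The blind forecast that the transition state would be central does not hold: the transition state is early.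

Charge moves as well. Partner B has given up 0.18 e of charge at the transition state, and partner A has taken up 0.18 e of charge at the transition state.

What remains is the height of the climb. The level is ωB97M-V/def2-TZVP//B3LYP-D3(BJ)/def2-SVP in the gas phase and the energies are given in electronic energy, unless something else is named; a barrier is counted from the complex of the two partners. Across the step the calculation has a -40.4 kcal/mol reaction energy in electronic energy between the minima at the two ends of the path at ωB97M-V/def2-TZVP//B3LYP-D3(BJ)/def2-SVP in the gas phase.

How does the cost divide between bending the partners and their attraction? The 30.0 kcal/mol of electronic energy to distort partner A, the 7.7 kcal/mol of electronic energy to distort partner B and the electronic interaction energy of -14.8 kcal/mol between them add up to the barrier of 22.9 kcal/mol in electronic energy above the separated molecules at B3LYP-D3(BJ)/def2-SVP in the gas phase.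

For the climb from the complex, the calculation arrives at a 34.1 kcal/mol barrier in electronic energy above the complex of the two partners at ωB97M-V/def2-TZVP//B3LYP-D3(BJ)/def2-SVP in the gas phase. The blind forecast of 25.0 kcal/mol for the barrier in electronic energy above the complex of the two partners at ωB97M-V/def2-TZVP//B3LYP-D3(BJ)/def2-SVP in the gas phase came out 9.1 kcal/mol too low.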